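One bond has to be made and one broken in `FC(F)(F)[C:6](=[NH:1])[O:9][CH2:2]/[CH:4]=[CH:3]/c1ccc(Cl)cc1>>FC(F)(F)[C:6]([NH:1][C@@H:3](c1ccc(Cl)cc1)[CH:4]=[CH2:2])=[O:9]`: N1-C3 is the new bond and O9-C2 is lost. As drawn, from left to right, this step is a [3,3]-sigmatropic rearrangement of an allylic imidate to an amide (the Overman type). The starting material is an open chain at its reacting part. C6 is the imidate carbon: it carries the trifluoromethyl group, a double bond to N1 and a single bond to O9. N1 bears one hydrogen. From O9 the chain runs to C2, a methylene carbon, and on to C4 and C3, the two carbons of the alkene. C3 carries a hydrogen and a para-chlorophenyl group, and that group stands trans to C2 across the C4-C3 double bond. Counting along the chain from N1 through C6, O9, C2 and C4 brings you to C3, five bonds away. At the saddle point the reacting atoms form a ring of six atoms, a chair. Four further bonds change along with the two named above. C6-O9 rises to a double bond and N1-C6 drops to a single bond. C2-C4 rises to a double bond and C4-C3 drops to a single bond. New in the product is a secondary amide, with O9 as its carbonyl oxygen on C6. C3 now bears N1, a hydrogen, the para-chlorophenyl group and a vinyl group, and it is drawn with one defined configuration. C2 has become the methylene end of the new alkene. Nothing is added and nothing leaves: the two molecules are isomers. Barriers from the reactant at its lowest located minimum, in electronic energy, in the gas phase, on geometries optimised at B3LYP-D3(BJ)/def2-SVP. From B3LYP/def2-SVP to B3LYP-D3(BJ)/def2-SVP this step's barrier goes from 35.4 kcal/mol to 31.0 kcal/mol: by -4.4 kcal/mol. Among the 85 steps of its class computed alike the median move is -3.4 kcal/mol; between -5.6 kcal/mol and -2.1 kcal/mol lie eight of ten: this step lies inside that span. Add the class's median to a barrier at B3LYP/def2-SVP: in eight of ten or more of these steps the sum lay within 2.2 kcal/mol of the barrier at B3LYP-D3(BJ)/def2-SVP; on a next step of the class allow for as much. For this step too the sum came within the allowance: 32.0 kcal/mol, 1.0 kcal/mol from its barrier at B3LYP-D3(BJ)/def2-SVP; taken as it is, the barrier at B3LYP/def2-SVP misses that at B3LYP-D3(BJ)/def2-SVP by 4.4 kcal/mol; this step is one of the 85 steps counted.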